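`CO[C:2]1=[C:8](C2CCC2)[CH2:5][S:4](=O)(=O)[CH2:1]1`

Two bonds have to break, C5-S4 and C1-S4, and no new pair of atoms gets joined: `CO[C:2]1=[C:8](C2CCC2)[CH2:5][S:4](=O)(=O)[CH2:1]1>>CO[C:2]([C:8](C1CCC1)=[CH2:5])=[CH2:1].O=[S:4]=O`. As drawn, from left to right, this step is a cheletropic loss of sulfur dioxide from a 3-sulfolene to a diene.

The reactant `CO[C:2]1=[C:8](C2CCC2)[CH2:5][S:4](=O)(=O)[CH2:1]1` is a five-membered ring of C2, C8, C5, S4 and C1, with its one carbon-carbon double bond between C2 and C8. S4 is a sulfone sulfur: it carries two oxo oxygens and is bonded to the methylene carbons C5 and C1. C2 carries a methoxy group through its oxygen, and C8 carries a cyclobutyl group through one of its ring carbons. C8-C2 drops to a single bond. C5-C8 rises to a double bond, and C2-C1 rises to a double bond. In the open-chain diene `[CH2:1]=[C:2](OC)[C:8](=[CH2:5])C1CCC1`, C1 and C5 are the two methylene ends. S4 departs with its two oxygens as sulfur dioxide, `O=S=O`, a neutral molecule with two sulfur-oxygen double bonds.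

Nothing was optimised in a solvent model: the gas-phase geometries are kept, and the energy in such a model is computed on them as they are; barriers are heights above the reactant at its lowest located minimum; all barriers rest on electronic energies from B3LYP-D3(BJ)/def2-SVP. For this step the calculation gives a barrier of 17.6 kcal/mol in the gas phase and of 18.1 kcal/mol in a conductor-like polarizable continuum model of toluene; the shift with the change of medium is +0.5 kcal/mol. With 494 steps of this class counted, the median of the shifts is +0.7 kcal/mol, and +0.1 kcal/mol to +1.2 kcal/mol is the span of eight in ten; this step belongs to those counted and lies within that span. As for a further step of this class, to get the barrier in the conductor-like model of toluene, add 0.7 kcal/mol to the one in the gas phase; the margin that goes with the estimate is 0.6 kcal/mol (so far does the span reach from its median); such a margin leaves the continuum model's own error aside; more than half of the median shift is margin here (0.6 kcal/mol of 0.7 kcal/mol): the direction carries to a further step, the size much less so. On the present step 17.6 kcal/mol plus 0.7 kcal/mol comes out at 18.3 kcal/mol; the calculation in the conductor-like model of toluene gives 18.1 kcal/mol, and that leaves 0.2 kcal/mol, inside the margin; without the 0.7 kcal/mol of the rule the gap is 0.5 kcal/mol. This step's gas-phase barrier is better taken from ωB97M-V/def2-TZVP, which on the same geometries gives 31.7 kcal/mol.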